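On seeing the structures, the forecaster thought of a ring of six reacting atoms in which a hydrogen is handed over while a carbon ring contracts. Before weighing that thought, what do the drawings themselves say? The reactant is `C[C:3]1(C)C[C:6](=[CH2:4])C[CH:9]1[CH3:5]`, a five-membered ring with an exocyclic methylene group, C4, on C6 and a methyl group, C5, on C9. The product is `C[C:3]1(C)C[C:6]1(C[CH:9]=[CH2:5])[CH3:4]`, a three-membered ring with an allyl group on C6. Set side by side, the two drawings demand four things: C5-H5 breaks, C4-H5 forms, C3-C9 breaks, and C3-C6 forms. The six atoms H5, C5, C9, C3, C6 and C4 make up the ring at the saddle point.

What did the forecaster make of the cost? The forecaster reasoned that the product would lie well above the reactant, since a three-membered ring replaces a five-membered one. It reasoned that the two methyl groups on C3 should help, because a quaternary carbon could carry partial radical character. The forecaster judged that nothing would soften the price of giving up a methyl carbon-hydrogen bond and a ring carbon-carbon bond in one step, so the barrier should be very high. From the energy balance the forecaster concluded that the transition state should be late. It pictured C3-C9 as already long there, and it expected H5 to be well along toward C4 with C5-H5 stretched.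

What has to be known to test the geometry? The four distances in the ring of six. The calculation gives lengths of 1.24 Å for C4-H5 and 2.23 Å for C3-C6 and 1.72 Å for C5-H5 and 2.22 Å for C3-C9 at the transition state. Distances alone leave open how far each bond has changed, and that question needs a definition: charges are IAO charges and bond orders are Wiberg bond orders in the IAO basis, at B3LYP-D3(BJ)/def2-SVP on the data set's geometries. On the hydrogen that is handed over: C5-H5 stands at 72% of its change in bond order at the transition state, and C4-H5 stands at 68% of its change in bond order. On the two carbon-carbon bonds at C3: C3-C9 stands at 52% of its change in bond order, and C3-C6 stands at 32% of its change in bond order. For the whole picture at the saddle point, the four forming and breaking bonds have made 56% of their change in bond order on average. The two bonds drawn as double on one side only can be asked about too, and the calculation gives a C9-C5 bond order of 1.43 and a C6-C4 bond order of 1.29.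

How high does the saddle point stand? That question needs a convention: the level is B3LYP-D3/TZVP in the gas phase and the energies are given in electronic energy, unless something else is named; a barrier is counted from the reactant as the data set optimised it on its own. The saddle point and the energies, at B3LYP-D3/TZVP, come from the RGD1 data set, which assigned the saddle point to this reaction with a trained classifier and reports no path followed from it at a DFT level; ours, on the data set's geometries, are the bond orders and charges, at B3LYP-D3(BJ)/def2-SVP. The calculation gives a 96.6 kcal/mol barrier in electronic energy at B3LYP-D3/TZVP in the gas phase (above the reactant as the data set optimised it on its own). What does the balance of the two sides come to? The calculation gives a reaction energy in electronic energy at B3LYP-D3/TZVP in the gas phase (between the molecules of the two sides, each as the data set optimised it on its own) that comes to 24.3 kcal/mol. For the way back it gives a 72.3 kcal/mol reverse barrier in electronic energy at B3LYP-D3/TZVP in the gas phase (above the product as the data set optimised it on its own).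

Now the items one at a time. On the height of the saddle point: the blind forecast of 58.0 kcal/mol for the barrier in electronic energy at B3LYP-D3/TZVP in the gas phase (above the reactant as the data set optimised it on its own) lies 38.6 kcal/mol under the calculated value. On the ring bond: the blind forecast of 2.20 Å for C3-C9 at the transition state is 0.02 Å shorter than the calculated value and counts as a hit. On the methyl carbon-hydrogen bond: the forecast of 1.45 Å for C5-H5 is 0.27 Å shorter than the calculated value. On the look of the saddle point: the blind forecast that the transition state would be late does not hold: this is a central transition state.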